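Start with what sits on the reacting atoms in the drawing in front of you: `O=[c:9]1[o:6][c:5](-c2ccc(-c3ccccn3)cc2)[n:3][s:7]1>>O=[C:9]=[O:6].c1ccc(-c2ccc([C:5]#[N+:3][S-:7])cc2)nc1`. What does C5 carry? An aryl group: a benzene ring bound to C5 through one of its carbons, with a pyridine ring on the carbon opposite, and that pyridine ring is joined through the carbon next to its nitrogen. And C9? It carries a carbonyl oxygen outside the ring. Does a hydrogen sit on any reacting atom? None does. The step drawn here, read from left to right, is a loss of carbon dioxide from a 1,3,4-oxathiazol-2-one to a nitrile sulfide.

Now walk round the reactant with me. How big is its ring? Five atoms: C9, O6, C5, N3 and S7, with S7 bonded back to C9. You see that C5 has O6 and N3 as its ring neighbours, and C9 has O6 and S7. The reactant is drawn with no formal charges.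

Which bonds have to go? Two of them: C5-O6 breaks and S7-C9 breaks. Cut those two and you hold two parts: one with C9, O6 and the carbonyl oxygen, the other with C5, N3, S7 and the aryl group. The bond between N3 and S7 stands on both sides of the arrow, and none of the bonds of the aryl group is among those that change.

What is new in the products? C9-O6 rises to a double bond, and C9 now bears two double bonds to oxygen. C5-N3 is drawn as a triple bond, N3 bears a formal positive charge, and S7 bears a formal negative charge.

Electronic energies in the gas phase, barriers from the reactant at its lowest located minimum; both levels on geometries from B3LYP-D3(BJ)/def2-SVP. At B3LYP-D3(BJ)/def2-SVP this step's barrier is 33.4 kcal/mol, at ωB97M-V/def2-TZVP 41.0 kcal/mol: a move by +7.6 kcal/mol. Eight of ten of the 97 steps of its class computed alike show a move between +6.5 kcal/mol and +8.0 kcal/mol, with a median of +7.5 kcal/mol: this step lies inside that span. A next step of this class computed alike: its barrier at B3LYP-D3(BJ)/def2-SVP plus the class's median, give or take 1.0 kcal/mol, is what to expect at ωB97M-V/def2-TZVP: it held in eight of ten or more of these steps. For this step the sum is 40.9 kcal/mol and the barrier at ωB97M-V/def2-TZVP 41.0 kcal/mol: 0.1 kcal/mol apart, within the allowance.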